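`[N-:7]=[N+:3]=[O:9].CC(C)(C)[CH:2]=[CH2:5]>>CC(C)(C)[C@H:2]1[N:7]=[N:3][O:9][CH2:5]1`

`[N-:7]=[N+:3]=[O:9].COB(OC)[CH:2]=[CH2:5]>>COB(OC)[C@@H:2]1[N:7]=[N:3][O:9][CH2:5]1`

The two reactions drawn here belong to one class: read from left to right, each is a 1,3-dipolar cycloaddition of nitrous oxide to an alkene.

The single change between the two structures is the group on C2: a tert-butyl group in the tert-butyl member, a dimethoxyboryl group in the dimethoxyboryl member. In the tert-butyl member, C2 is bonded to a quaternary carbon that bears three methyl groups; in the dimethoxyboryl member, it is bonded to a boron atom that bears two methoxy groups. In both alkenes, C2 also carries one hydrogen and is double-bonded to C5, a methylene end. The other reactant, common to both members, is a chain of three atoms, N7, N3 and O9, with a formal negative charge on the terminal N7 and a formal positive charge on the central N3. In both members two bonds form: O9-C5 and N7-C2. C5-C2 drops to a single bond, O9-N3 drops to a single bond, and no bond breaks outright. The changed group therefore stands directly on an atom that receives a new bond. Each product is an uncharged five-membered ring, running C2, N7, N3, O9, C5, with a double bond between N7 and N3.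

Electronic energy and the level B3LYP-D3(BJ)/def2-SVP apply to every barrier here; the two barriers have the same kind of zero: the separated molecules; both media use one set of geometries, optimised in the gas phase; no lower barrier is named where the two lie within 1.0 kcal/mol. The barriers in the gas phase are 23.6 kcal/mol for the tert-butyl member and 20.1 kcal/mol for the dimethoxyboryl member; the dimethoxyboryl member's is the lower by 3.5 kcal/mol. The tert-butyl member comes to a barrier of 23.8 kcal/mol in a conductor-like polarizable continuum model of toluene, the dimethoxyboryl member to one of 20.8 kcal/mol: the two lie 3.0 kcal/mol apart, and the dimethoxyboryl member has the lower barrier. With the change of medium the tert-butyl member's barrier moves by +0.2 kcal/mol and the dimethoxyboryl member's by +0.7 kcal/mol; the gap, the dimethoxyboryl member's barrier less the tert-butyl member's, goes from -3.5 kcal/mol to -3.0 kcal/mol: a move of 0.5 kcal/mol. Taking the counted pairs of the class together, 214 pairs of 201 reactions, 0.2 kcal/mol is the median size of a barrier's move and 0.2 kcal/mol that of a gap's; eight of ten gaps move by 0.5 kcal/mol or less; counted over the 120 pairs whose gap is called in the gas phase: the same order in the conductor-like model of toluene in 114, the other order in none, too close to call in 6; this pair is one of those counted. With a further pair of the class in view, what the gap is in the gas phase serves as the estimate in the conductor-like model of toluene, and eight of ten stay within 0.5 kcal/mol of that; the barriers themselves move no further in this class: 0.2 kcal/mol in the median against 0.2 kcal/mol; none of these numbers says how accurate the continuum model is. This pair's gap moves by 0.5 kcal/mol, within the allowance of 0.5 kcal/mol; and the order stands: the lower barrier is the dimethoxyboryl member's in the gas phase and in the conductor-like model of toluene.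

How often such an estimate holds was counted on some computed cases of the class; for further cases it may hold less often.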